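`O=[C:6]=[CH:5]C(F)(F)F.CCO[CH:9]=[CH2:8]>>CCO[C@H:9]1[C@H:5](C(F)(F)F)[C:6](=O)[CH2:8]1` A ketene that carries a trifluoromethyl group meets ethyl vinyl ether, and the product as drawn is a four-membered ring ketone with the ethoxy group and the trifluoromethyl group on neighbouring ring carbons. The bonds that form are C5-C9 and C6-C8.

For the starting point of the two molecules, at the reactant end of the path the two partners lie side by side in one complex.

Reactant end of the path, transition state, product end: in that order, the Wiberg orders (IAO basis, at B3LYP-D3(BJ)/def2-SVP) of the bonds that change: C5-C9 0.00, 0.18, 0.94; C6-C8 0.00, 0.66, 0.97; C5-C6 1.66, 1.39, 0.92; C8-C9 1.88, 1.23, 0.98.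

C6-C8 joins the carbonyl carbon of the ketene to the methylene end of the vinyl ether, and C5-C9 joins the carbon bearing the trifluoromethyl group to the carbon bearing the ethoxy group. In the calculation, at the transition state C6-C8, which forms, has gone through 68% of its change in bond order, the most among the bonds that form or break, and C5-C9, which forms, through 19%, the least.

The synchronicity at the transition state is 0.43: it is counted only over the bonds that form or break (C5-C9 and C6-C8), not over those that only change their order, and 1 would mean that all of them have gone through the same share of their change in bond order.

In e, and once more in the order reactant end of the path, transition state, product end, the labelled atoms bear these IAO charges, at B3LYP-D3(BJ)/def2-SVP: C5 -0.42, -0.39, -0.25; C6 0.46, 0.34, 0.39; C8 -0.37, -0.32, -0.31; C9 0.07, 0.20, 0.10.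

C6 is the central carbon of the ketene, with the carbonyl oxygen on one side and the carbon bearing the trifluoromethyl group on the other. By the computed charges, on the way to the transition state C6 has become more negative by 0.12 e: the largest such shift among the labelled atoms.

C9 is the vinyl carbon bonded to the ether oxygen, next to the methylene end of the double bond. For the vinyl ether side, the largest shift toward positive charge among the labelled atoms on the way to the transition state is C9's: 0.13 e.

The Wiberg orders of an atom's own changing bonds, summed at the reactant end of the path, then at the transition state, then at the product end: C6 (C6-C8 and C5-C6): 1.66, 2.05, 1.89, with its highest value at the transition state; C9 (C5-C9 and C8-C9): 1.88, 1.41, 1.92, with its lowest value at the transition state.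

For the closing of the four-membered ring from the ketene and the vinyl ether, the calculation finds a 16.7 kcal/mol barrier in electronic energy above the separated molecules at ωB97M-V/def2-TZVP//B3LYP-D3(BJ)/def2-SVP in the gas phase.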